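The structures as drawn are `Cl[c:9]1o[cH:5][cH:6][cH:8]1.FC(F)C[CH:3]=[O:1]>>FC(F)C[C@@H:3]1[C@:9]2(Cl)O[C@@H:5]([CH:6]=[CH:8]2)[O:1]1`. In the five-membered ring on the left, C9 bears the chlorine atom and the ring oxygen, and C5 bears a hydrogen and the same ring oxygen. C6 and C8 link these two carbons and each carries a hydrogen. In the other molecule, C3 is doubly bonded to O1 and bears a hydrogen and a methylene group, which leads on to the difluoromethyl end. Two bonds form, C9-C3 and C5-O1. C3-O1 drops to a single bond, C9-C8 and C6-C5 each drop to a single bond, and C8-C6 rises to a double bond. C9 keeps its chlorine atom in the product, and the former ring oxygen now bridges C9 and C5.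

As drawn, from left to right, this step is a hetero-Diels-Alder reaction of a diene with a heterodienophile.

At the saddle point the reacting atoms form a ring of six atoms, and the shape is exo. The saddle point and the minima on both sides were optimised at B3LYP-D3(BJ)/def2-SVP, and each other level named here is a single point on those geometries. How high is the barrier at each level, and what does each change of level do to it? What reaction energy does each level give? What follows is electronic energy at B3LYP-D3(BJ)/def2-SVP in the gas phase, with each barrier counted from the separated molecules, wherever nothing else is named.

The shifts come ahead of the barriers themselves. The level that keeps the basis set of the geometry's own level comes first, and then the two levels that share the other basis set. In electronic energy in the gas phase, the change from B3LYP-D3(BJ)/def2-SVP to B3LYP/def2-SVP//B3LYP-D3(BJ)/def2-SVP raises the barrier, counted from the separated molecules, by 7.1 kcal/mol. Next, in electronic energy in the gas phase, the change from B3LYP-D3(BJ)/def2-SVP to M06-2X/def2-TZVP//B3LYP-D3(BJ)/def2-SVP raises the barrier, counted from the separated molecules, by 3.1 kcal/mol. For the remaining level, in electronic energy in the gas phase, the change from B3LYP-D3(BJ)/def2-SVP to ωB97X-D/def2-TZVP//B3LYP-D3(BJ)/def2-SVP raises the barrier, counted from the separated molecules, by 5.5 kcal/mol.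

What, then, are the barriers themselves? The starting figure, from the geometry's own level, is a barrier of 20.8 kcal/mol at B3LYP-D3(BJ)/def2-SVP in the gas phase, in electronic energy, above the separated molecules. Next in the same order stands a barrier of 27.9 kcal/mol at B3LYP/def2-SVP//B3LYP-D3(BJ)/def2-SVP in the gas phase, in electronic energy, above the separated molecules. For this saddle point the calculation then yields a barrier of 23.9 kcal/mol at M06-2X/def2-TZVP//B3LYP-D3(BJ)/def2-SVP in the gas phase, in electronic energy, above the separated molecules. The series closes with a barrier of 26.3 kcal/mol at ωB97X-D/def2-TZVP//B3LYP-D3(BJ)/def2-SVP in the gas phase, in electronic energy, above the separated molecules.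

Now the two sides of the step, with the two separate molecules on the left and the bridged product on the right. The geometry's own level returns a 0.7 kcal/mol reaction energy at B3LYP-D3(BJ)/def2-SVP in the gas phase, in electronic energy, between the separate, relaxed molecules of the two sides. Next in the order comes a 7.9 kcal/mol reaction energy at B3LYP/def2-SVP//B3LYP-D3(BJ)/def2-SVP in the gas phase, in electronic energy, between the separate, relaxed molecules of the two sides. The calculation then arrives at a -1.5 kcal/mol reaction energy at M06-2X/def2-TZVP//B3LYP-D3(BJ)/def2-SVP in the gas phase, in electronic energy, between the separate, relaxed molecules of the two sides. The series of reaction energies ends with a 1.3 kcal/mol reaction energy at ωB97X-D/def2-TZVP//B3LYP-D3(BJ)/def2-SVP in the gas phase, in electronic energy, between the separate, relaxed molecules of the two sides.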